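Let us start with the drawing, `Clc1ccc([C@H:7]([CH2:8][CH:5]=[CH2:9])[CH:2]=[CH2:3])cc1`, and see what sits where. C7 carries three things besides its hydrogen: the chlorophenyl ring, the vinyl group C2-C3, and the methylene C8. C8 in turn is joined to the second vinyl group, made of C5 and C9. What do you have, then? Two terminal alkenes held apart by the single bond C8-C7.

Now look at the other side, `Clc1ccc(/[CH:7]=[CH:2]/[CH2:3][CH2:9][CH:5]=[CH2:8])cc1`. Which bonds must change to get there? C9-C3 forms between the two alkene ends, and C8-C7 breaks. C7-C2 rises to a double bond, and C5-C8 rises to a double bond. C2-C3 drops to a single bond, and C9-C5 drops to a single bond. Where does the aryl ring end up? It is still on C7, and C7 is now an alkene carbon. The chlorine sits at the opposite end of that ring from C7 and takes no part in the bond changes.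

At the saddle point the reacting atoms form a ring of six atoms, in the chair shape. That saddle point, and the minima on both sides of it, were optimised at B3LYP-D3(BJ)/def2-SVP; the other levels are single points on those geometries.

Here are the questions for today. How high is the barrier at the geometry's own level? What do the other levels give for it? And how large is each shift?

You need a convention ahead of any energy. Note that what follows is electronic energy at B3LYP-D3(BJ)/def2-SVP in the gas phase wherever nothing else is named, with each barrier counted from the reactant at its lowest located minimum.

For the climb to the chair, on the geometries optimised at B3LYP-D3(BJ)/def2-SVP, the saddle point's and those of the minima on both sides, the barrier in electronic energy above the reactant at its lowest located minimum in the gas phase comes to 27.9 kcal/mol at B3LYP-D3(BJ)/def2-SVP, 27.3 kcal/mol at B3LYP-D3(BJ)/6-31G(d) and 29.9 kcal/mol at PBE0-D3(BJ)/def2-SVP.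

What of the reaction energy? The geometry's own level yields a reaction energy in electronic energy between the separate, relaxed molecules of the two sides at B3LYP-D3(BJ)/def2-SVP in the gas phase that comes to -5.8 kcal/mol. With the other basis set you get a reaction energy in electronic energy between the separate, relaxed molecules of the two sides at B3LYP-D3(BJ)/6-31G(d)//B3LYP-D3(BJ)/def2-SVP in the gas phase that comes to -5.8 kcal/mol. The third level returns a reaction energy in electronic energy between the separate, relaxed molecules of the two sides at PBE0-D3(BJ)/def2-SVP//B3LYP-D3(BJ)/def2-SVP in the gas phase that comes to -5.8 kcal/mol.

Now the shifts, in the same order. Taking the basis set change, in electronic energy in the gas phase, the change from B3LYP-D3(BJ)/def2-SVP to B3LYP-D3(BJ)/6-31G(d)//B3LYP-D3(BJ)/def2-SVP moves the barrier, counted from the reactant at its lowest located minimum, by 0.7 kcal/mol, which counts as about the same. And for the third level, in electronic energy in the gas phase, the change from B3LYP-D3(BJ)/def2-SVP to PBE0-D3(BJ)/def2-SVP//B3LYP-D3(BJ)/def2-SVP raises the barrier, counted from the reactant at its lowest located minimum, by 2.0 kcal/mol.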